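How far along its path does the saddle point of this step lie, and where does that place the step among the others of its class? Start at the reactant end of the path, before any bond has started to change. The reacting system there is a single neutral molecule, `CC(C)[c:9]1[n:4][n:1](C)[c:3](=O)[o:2]1`, and the reaction as drawn is `CC(C)[c:9]1[n:4][n:1](C)[c:3](=O)[o:2]1>>CC(C)[C:9]#[N+:4][N-:1]C.O=[C:3]=[O:2]`. As drawn, from left to right, this step is a loss of carbon dioxide from a 1,3,4-oxadiazol-2(3H)-one to a nitrile imine.

The reactant is a ring of five atoms, read around as C9, N4, N1, C3 and O2, with O2 joined back to C9. C9 carries an isopropyl group and has N4 and O2 as its ring neighbours. N4 has C9 and N1 as its ring neighbours and bears no substituent. N1 carries a methyl group and stands between N4 and C3. C3 carries the exocyclic carbonyl oxygen and stands between N1 and O2. O2 is the ring oxygen, with C3 and C9 as its neighbours, and it bears no substituent either.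

Two bonds of the ring break: C9-O2 and N1-C3. Between atoms that were apart in the reactant, no new bond forms. The ring opens at these two places and the molecule comes apart into two products. One product holds C3, O2 and the carbonyl oxygen: this is carbon dioxide, `O=[C:3]=[O:2]`. In it C3-O2 rises to a double bond, and C3 has two oxygen neighbours and nothing else. The other product holds C9, N4 and N1 in an open chain with its two groups: this is `C[N-:1][N+:4]#[C:9]C(C)C`. In it C9-N4 is drawn as a triple bond, N4 bears a formal positive charge and N1 a formal negative charge, and the two charges cancel. N4-N1 is drawn as a single bond on both sides of the reaction. The isopropyl group stays on C9 and the methyl group stays on N1. How far have C9-O2 and N1-C3 come at the saddle point?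

At B3LYP-D3(BJ)/def2-SVP in the gas phase: electronic energies, counted from the minimum at the reactant end of the path; a bond's progress is the share made of its change in Wiberg bond order between the path's two ends. This step's barrier is 53.5 kcal/mol and its reaction energy +43.1 kcal/mol. The saddle point in numbers: C9-O2 2.55 Å (bond order 0.08) and N1-C3 1.67 Å (bond order 0.61). The 89 steps of its class, computed alike, have a median of 70% for how far the two breaking bonds have come at the saddle point, and eight of ten lie between 68% and 70%; here it is 70% on the mean: this step lies at the upper edge of that span, within a point of its end. Cut in two at their median reaction energy, +38.3 kcal/mol, these steps stand so: the less uphill half has its saddle points at a median of 70%, the other half at 69%: within a point of each other: in this class the two halves do not part; this step is of the more uphill half. Three classes computed alike, in the order of their median reaction energies, each with that median and with the median of how far the bonds have come at its saddle points: 214 steps of the kind a retro-Diels-Alder loss of dinitrogen from the bicyclic adduct of an azine and an alkene: -35.3 kcal/mol, 39%; 44 steps of the kind an uncatalysed four-centre hydrosilylation of an imine: -28.9 kcal/mol, 46%; this step's own class, 89 steps: +38.3 kcal/mol, 70%. Of every 100 steps of this step's class 99 have the bond in C9-O2's place further along at the saddle point, 0 the one in N1-C3's place, and in 1 the two are level or no call can be made; in this step C9-O2 is the further along. A next step of this step's class has 2 points to allow for around the class's median: eight of ten or more of its steps keep within that.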